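What could the forecaster see, and what was hidden from it? It saw the two drawn structures, `C[c:3]1[cH:2][c:9](C)[c:4](N)[nH]1` and `CC1=CC2(C)NC12N`, the list of bonds that change, and the level and medium of the calculation. It saw no energy, no length and no bond order.

What do the drawings alone say? The reactant is a five-membered ring holding one nitrogen. C3 and C4 are the two ring carbons next to that nitrogen; C3 carries a methyl group and C4 an amino group. In the product a new bond C4-C3 forms across the ring. With the nitrogen it closes a three-membered ring, and with C9 and C2 a four-membered ring. No atom leaves and no atom moves from one partner to another.

How did the forecaster reason toward a barrier? The forecaster reasoned that the cost would come from giving up the stabilisation of the cyclic pi system and from building two small fused rings. It thought that both would push the product high above the reactant. The amino and methyl groups were expected to soften the cost only slightly. From the high-lying product the forecaster inferred that the transition state should look like the product and come late. C3 and C4 were therefore expected to stand close at the saddle point, on the way to a single bond.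

What has to be known first? The geometry of the saddle point, and whether it is a true one. The calculation gives a single imaginary frequency of 394i cm-1, and the path has a single stage. For the forming bond it gives C4-C3 measuring 1.91 Å at the transition state, to be set beside C4-C3 measuring 1.49 Å at the product end of the path.

How far has the bonding itself moved at that point? A word on terms: by bond order is meant the Wiberg bond order in the IAO basis, by charge the IAO charge, at B3LYP-D3(BJ)/def2-SVP. The calculation finds a bond order of 0.39 for C4-C3 at the transition state, and C4-C3 has made 35% of its change in bond order. Around the four-membered ring in the making it finds a bond order of 0.95 for C4-C9, a bond order of 1.65 for C9-C2 and a bond order of 1.16 for C3-C2.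

Do the two joining carbons stay alike in charge? The calculation puts 0.12 e on C4 at the reactant end of the path and 0.06 e on C3. At the saddle point it puts 0.32 e on C4 at the transition state and -0.09 e on C3.

Now the energies can be asked for, and a convention is needed: what follows is electronic energy at ωB97M-V/def2-TZVP on geometries from B3LYP-D3(BJ)/def2-SVP in the gas phase wherever nothing else is named, with each barrier counted from the minimum at the reactant end of the path. How high does the product lie? The calculation gives a reaction energy of 71.5 kcal/mol in electronic energy between the minima at the two ends of the path at ωB97M-V/def2-TZVP//B3LYP-D3(BJ)/def2-SVP in the gas phase. How high is the saddle point, and does the answer depend on the functional? According to the calculation, on this one geometry the barrier in electronic energy above the minimum at the reactant end of the path in the gas phase comes to 97.0 kcal/mol at B3LYP-D3(BJ)/def2-SVP, 96.7 kcal/mol at M06-2X/def2-TZVP and 96.0 kcal/mol at ωB97M-V/def2-TZVP.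

What became of each item of the forecast? On the length of the forming bond: the blind forecast of 1.95 Å for C4-C3 at the transition state came out 0.04 Å too long, which counts as a hit. On the place of the saddle point along the path: the blind forecast that the transition state would be late does not hold: the saddle point is early. On the height of the barrier: the blind forecast of 58.0 kcal/mol for the barrier in electronic energy above the minimum at the reactant end of the path at ωB97M-V/def2-TZVP//B3LYP-D3(BJ)/def2-SVP in the gas phase came out 38.0 kcal/mol too low.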